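`C#C[C:3](N)=[O:1].C/[N:8]=[CH:10]/[NH2:4]>>[H]/[N:4]=[CH:10]/[N:8](C)[C:3](N)(C#C)[OH:1]` is the first reaction of this case, and `C=[C:6]=[CH2:11].C[C-:9]=[N+:15]=[O:2]>>C=[C:6]1[O:2][N:15]=[C:9](C)[CH2:11]1` is the second reaction. Which of the two, the addition of a formamidine across the carbonyl group of propiolamide or the ring-forming addition of acetonitrile oxide to allene, has the higher barrier, in electronic energy and in free energy, and how does the gap between them compare from the one kind of energy to the other?

Start with the amide. Propiolamide carries an ethynyl group and an amino group on its carbonyl carbon, C3, and its carbonyl oxygen is O1. The core of the formamidine is the sequence N8, C10, N4. N8 bears a methyl group and is drawn double-bonded to the carbon C10. N4 is an amino nitrogen on C10 and bears two hydrogens, one of them named H4.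

Two bonds form in this step. N8-C3 forms between the imine nitrogen and the carbonyl carbon, and H4-O1 forms on the carbonyl oxygen. One bond breaks, N4-H4, and N4 keeps its remaining hydrogen. Three further bonds change their order in the drawing: C3-O1 drops to a single bond, C10-N8 drops to a single bond, and N4-C10 rises to a double bond. In the amidine unit the double bond now stands on the other side of C10.

The product holds something absent from both starting structures: a carbon, C3, with four single bonds, to N8, to O1, to the amino nitrogen and to the ethynyl group. O1 is now a hydroxyl oxygen carrying the former H4. The ethynyl group and the amino group on C3 take no part in the bonds that change, and the methyl group stays on N8. The atoms C3, O1, H4, N4, C10 and N8 make up a ring of six reacting atoms at the transition state. The product itself is drawn as an open chain.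

Turn now to allene, a chain of three carbons joined by two double bonds. Its central carbon is C6, one end carbon is C11, and the other end carbon bears no label. Acetonitrile oxide is drawn as a methyl group on C9, then N15, then O2, with a negative formal charge on C9 and a positive formal charge on N15.

Two bonds form here, and none breaks. C11-C9 forms between an end carbon of allene and the methyl-bearing carbon, and C6-O2 forms between the central carbon and the oxygen. C11-C6 drops to a single bond, and O2-N15 drops to a single bond. C9-N15 is drawn double on both sides of the arrow. The formal charges on C9 and N15 are gone in the product. That product is a five-membered ring of C6, O2, N15, C9 and C11, with the methyl group on C9. The unlabelled end carbon stays doubly bonded to C6 and stands outside the ring as a methylene group.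

Side by side, the drawings have features in common. Each reaction forms two new bonds, and in each the reacting atoms form a ring at the transition state, of six atoms in the first reaction and of five in the second. Each product carries no formal charge. The products themselves are of different build: the first reaction ends in an open chain with a new hydroxyl group and an imine group, the second in a ring that holds oxygen and nitrogen side by side. Formal charges appear in the drawing of the second reaction alone. The drawings show which atoms are joined at the start and at the end of each step, and nothing of the path between.

As for the atoms at the changing bonds, in the first reaction a hydrogen is among the atoms whose bonds form or break, in the second reaction none is; both start from two molecules and end as one; the two are paired because their electronic barriers lie within 5.0 kcal/mol, their heavy atoms within three, they share no molecule and are not of one class.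

All barriers here stand at ωB97M-V/def2-TZVP on geometries from B3LYP-D3(BJ)/def2-SVP in the gas phase; each barrier is counted from the separated molecules. A frequency calculation at B3LYP-D3(BJ)/def2-SVP gives the zero-point and thermal terms; the temperature is 298.15 K.

From electronic energy to free energy, the first reaction's barrier in kcal/mol reads 12.7 (electronic energy), 13.1 (zero-point energy added), 12.2 (enthalpy), 25.7 (free energy, harmonic, 1 atm), 24.2 (free energy, low modes after Grimme, 1 M). The second reaction's barrier in kcal/mol: electronic energy 16.5; with zero-point energy 17.7; enthalpy 16.9; free energy (harmonic, 1 atm) 27.4; free energy (low modes after Grimme, 1 M) 25.9.

At 298.15 K a move of the standard state from 1 atm to 1 M takes 1.9 kcal/mol (RT ln 24.46) off both free-energy barriers: two molecules become one saddle point in each reaction. What is left of the last step once the standard state is set aside, +0.4 in the first reaction and +0.4 kcal/mol in the second, is the low modes' treatment after Grimme.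

The second reaction's barrier is the higher in both: by 3.8 kcal/mol in electronic energy and by 1.7 kcal/mol in free energy (low modes after Grimme, 1 M), a gap narrower by 2.1 kcal/mol. Zero-point energy gives -0.8, the step to enthalpy -0.1, the step to free energy +3.0 and the last step 0.0 kcal/mol to the first reaction's barrier less the second's; a plus raises the first reaction's barrier against the second's. Of the four steps the step to free energy moves the gap most; in 42 of every 100 pairs of this kind (a hydrogen at the changing bonds in one reaction alone; both from two molecules to one) chosen as this one is, computed alike, in which one step leads at all, the same step leads; what the step to free energy gives, zero-point energy takes back in part. Going from enthalpy to free energy (harmonic, 1 atm) moves the first reaction's barrier by +13.5 and the second reaction's by +10.5 kcal/mol: the first reaction's step is the higher by 3.0 kcal/mol. The first reaction: translation +10.8, rotation +6.0, vibrations -3.3 kcal/mol: together the step of +13.5 kcal/mol from enthalpy to free energy (harmonic, 1 atm). The second reaction's step from enthalpy to free energy (harmonic, 1 atm), +10.5 kcal/mol, by its parts: +10.6 from translation, +3.2 from rotation, -3.3 kcal/mol from vibrations. The gap between the two steps comes from the motion of whole molecules (translation and rotation): 3.0 kcal/mol; in the vibrations the two steps differ by no more than 0.5 kcal/mol; in 82 of 100 pairs of this kind in which this step leads the larger of the two differences comes from the motion of whole molecules. As in 67 of 100 pairs of this kind, the reaction with a hydrogen among the atoms whose bonds form or break has the lower zero-point step; this share is counted over all pairs of the kind, and asks only which zero-point step is the lower.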